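How much of the new ring bond is in place when this chain reaches its saddle point?

On the board we have `C[C:3]#[N+:5][N-:4]/[CH:6]=[N:2]/c1cc(F)cc(F)c1>>C[c:3]1[n:5][n:4][cH:6][n:2]1-c1cc(F)cc(F)c1`. The step drawn here, read from left to right, is a ring closure of an N-imidoyl nitrile imine to a 4H-1,2,4-triazole.

Let us walk along the left side. A methyl group sits on C3, and C3 is triple-bonded to N5, which carries the formal plus charge. Next to it, N4 carries the formal minus charge. N4 is singly bonded to C6, a carbon with one hydrogen, and C6 is double-bonded to N2, which bears the ring with its two fluorines. The right side has a five-membered ring of two carbons and three nitrogens, with the methyl group and the aryl ring on neighbouring ring atoms.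

One bond forms: C3-N2 closes the ring. No bond breaks. Around the ring, the drawing also changes three bonds: C3-N5 drops to a double bond, N4-C6 rises to a double bond and C6-N2 drops to a single bond. That leaves us three things to ask. How wide is the gap between C3 and N2 at the saddle point? How far have those other three bonds moved by then? And what charge do the two ends of the new bond carry as they approach?

The optimised structures place C3-N2 at 2.44 Å at the transition state and C3-N2 at 1.39 Å at the product end of the path. For the electronic side we need a convention: bond orders are Wiberg bond orders in the IAO basis and charges are IAO charges, at B3LYP-D3(BJ)/def2-SVP. The saddle point has a C3-N2 bond order of 0.19 at the transition state, and C3-N2 has covered 12% of the way to its product bond order. Around the chain, the same structure has a C3-N5 bond order of 2.30, an N4-C6 bond order of 1.28 and a C6-N2 bond order of 1.61. The transition state is early, and the path runs in one stage.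

Now the two ends. The carbon end appears as C3 with a charge of 0.11 e at the reactant end of the path and C3 with a charge of 0.18 e at the transition state. The nitrogen end appears as N2 with a charge of -0.36 e at the reactant end of the path and N2 with a charge of -0.35 e at the transition state.

How high is the climb? For all the energies we quote, unless the sentence names something else, read every energy as electronic energy at ωB97X-D/def2-TZVP on geometries from B3LYP-D3(BJ)/def2-SVP in the gas phase and every barrier as measured from the minimum at the reactant end of the path. In the calculation, one set of structures, the saddle point and the minima on both sides as optimised at B3LYP-D3(BJ)/def2-SVP, gives a barrier in electronic energy above the minimum at the reactant end of the path in the gas phase of 6.3 kcal/mol at B3LYP-D3(BJ)/def2-SVP, 6.1 kcal/mol at B3LYP-D3(BJ)/def2-TZVP, 6.6 kcal/mol at M06-2X/6-31G(d), 6.0 kcal/mol at PBE0-D3(BJ)/def2-TZVP and 6.2 kcal/mol at ωB97X-D/def2-TZVP. And with a continuum around the molecule? For that comparison, at B3LYP-D3(BJ)/def2-SVP, in electronic energy, a conductor-like polarizable continuum model of acetonitrile in place of the gas phase moves the barrier, counted from the reactant at its lowest located minimum, by 0.9 kcal/mol: the two values count as about the same.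

Where does the step end? The ring lies at the bottom of the path, with a reaction energy of -52.4 kcal/mol at ωB97X-D/def2-TZVP//B3LYP-D3(BJ)/def2-SVP in the gas phase, in electronic energy, between the minima at the two ends of the path.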